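What becomes of this branched hexane in a single step, and how high is the barrier of that step?

Take the groups on the reacting atoms in the step as drawn, `C[CH2:3][CH2:1][CH:6](C)[CH3:9]>>C[CH:3]=[CH2:1].C[CH:6]=[CH2:9].[H][H]`: each of these carbons carries hydrogens and carbon groups, and the reactant holds no charge, no ring, no multiple bond and no atom of any other element. What is called its class here: steps of two public data sets, computed anew, whose bonds form, break and change in order between the same elements and in the same pattern as this one's.

Now go along the chain of the reactant, a saturated hydrocarbon with five carbons in its main chain and a methyl branch. C3 is a methylene carbon that bears a terminal methyl group, and H3 is one of its two hydrogens. C1 is the methylene carbon between C3 and C6. C6 is the branch point: it holds one hydrogen, a methyl group that carries no label, and C9. C9 is a second methyl carbon on C6, and H9 is one of its three hydrogens.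

Three bonds break in this step. C1-C6 breaks, which divides the carbon chain into two pieces of three carbons each. C3-H3 breaks on the one piece, and C9-H9 breaks on the other. H3-H9 forms, and this new bond makes the hydrogen molecule. C3-C1 rises to a double bond, and C6-C9 rises to a double bond, so each piece is a propene: C3 and C6 now bear a methyl group and one hydrogen, and C1 and C9 are methylene ends. At the saddle point the reacting atoms H3, C3, C1, C6, C9 and H9 form a ring of six atoms.

Barriers from the minimum at the reactant end of the path, in electronic energy, in the gas phase, on geometries optimised at B3LYP-D3(BJ)/def2-SVP. At M06-2X/def2-TZVP this step's barrier is 97.0 kcal/mol, at ωB97M-V/def2-TZVP 98.3 kcal/mol: a move by +1.3 kcal/mol. Over 35 steps of the class, computed alike, that change has a median of +1.0 kcal/mol; its middle eight tenths run from -0.7 kcal/mol to +2.0 kcal/mol: this step lies inside that span. The barrier at M06-2X/def2-TZVP with the class's median added came within 1.7 kcal/mol of the barrier at ωB97M-V/def2-TZVP in eight of ten or more of these steps: allow for as much on a next step of the class. On this step itself 97.0 kcal/mol with the median added gives 98.0 kcal/mol, 0.3 kcal/mol from the 98.3 kcal/mol at ωB97M-V/def2-TZVP: within that allowance; with nothing added the two barriers lie 1.3 kcal/mol apart; this step is one of the 35 steps counted.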